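In `C[C:8](=[CH2:3])[C:9](C#N)=[N+:5]=[N-:6]>>C[C:8]1=[C:9](C#N)[N:5]=[N:6][CH2:3]1`, the cyano group and the diazo nitrogens N5 and N6 sit on C9, while its neighbour C8 carries a methyl group and a double bond to the methylene end C3. As drawn, from left to right, this step is a 1,5-electrocyclisation of a vinyldiazo compound to a 3H-pyrazole. The reactant is an open chain in which C3, C8, C9, N5 and N6 are linked one to the next, with the methylene carbon C3 at one end and the terminal nitrogen N6 at the other. These two ends join as C3-N6 forms, the one new bond of the step. C3-C8 and C9-N5 drop to single bonds and C8-C9 rises to a double bond. The product `C[C:8]1=[C:9](C#N)[N:5]=[N:6][CH2:3]1` is a five-membered ring, with C3 a ring methylene between C8 and N6, and the methyl group and the cyano group on the two carbons of the new double bond. Gas phase, electronic energies, barriers from the reactant at its lowest located minimum; the geometries come from B3LYP-D3(BJ)/def2-SVP. This step's barrier reads 28.8 kcal/mol at M06-2X/def2-TZVP and 25.4 kcal/mol at ωB97M-V/def2-TZVP, a move by -3.4 kcal/mol. For that change the class's median is -3.4 kcal/mol over 65 steps computed alike; eight of ten lie between -3.8 kcal/mol and -3.0 kcal/mol; this step lies inside that span. A next step of this class computed alike: its barrier at M06-2X/def2-TZVP plus the class's median, give or take 0.4 kcal/mol, is what to expect at ωB97M-V/def2-TZVP: it held in eight of ten or more of these steps. Left as it stands, this step's 28.8 kcal/mol at M06-2X/def2-TZVP lies 3.4 kcal/mol from its barrier at ωB97M-V/def2-TZVP; the class's median added gives a sum of 25.4 kcal/mol, 0.0 kcal/mol away: within the allowance. This step is itself among the 65 steps counted.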